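The bonds to be made and broken stand in the drawn reaction `COC[C@H:6](C)[OH:9].C/[CH:5]=[N:7]/C>>COC[C:6](C)=[O:9].C[CH2:5][NH:7]C`: H6-C5 and H9-N7 form, while H6-C6 and O9-H9 break. As drawn, from left to right, this step is an uncatalysed transfer of two hydrogens from an alcohol to an imine. In the alcohol `COC[C@H:6](C)[OH:9]`, the reacting carbon C6 is a stereocentre as drawn and carries a methyl group, a methoxymethyl group, the oxygen O9 and the hydrogen H6, and O9 bears H9. The imine `C/[CH:5]=[N:7]/C` has its double bond between C5 and N7. C5 carries a methyl group and one hydrogen, and N7 carries a methyl group. C6-O9 rises to a double bond. The alcohol becomes the ketone `COC[C:6](C)=[O:9]`, in which C6 has three neighbours and is no stereocentre. C5-N7 drops to a single bond. The imine becomes the amine `C[CH2:5][NH:7]C`, in which C5 is a methylene carbon joined to a methyl group and to N7, and N7 bears the former H9, a methyl group and C5.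

Nothing was optimised in a solvent model: the gas-phase geometries are kept, and the energy in such a model is computed on them as they are; one level serves throughout, B3LYP-D3(BJ)/def2-SVP, and the energies are electronic; every barrier is taken from the separated molecules. From the gas phase to a conductor-like polarizable continuum model of acetonitrile this step's barrier goes from 20.3 kcal/mol to 20.5 kcal/mol; that makes a shift of +0.2 kcal/mol. Looking at all 167 counted steps of this class, eight of ten shifts lie from +0.6 kcal/mol to +1.9 kcal/mol, around a median of +1.3 kcal/mol; this step is one of the counted; it lies below that span. Turning to a further step of this class, the estimate of the barrier in the conductor-like model of acetonitrile is the value in the gas phase plus 1.3 kcal/mol; that estimate has a margin of 0.7 kcal/mol (so far does the span reach from its median); such a margin leaves the continuum model's own error aside; at 0.7 kcal/mol the margin is over half of the median's 1.3 kcal/mol: the rule says which way the barrier shifts rather than how far. Taking this step as the case, 20.3 kcal/mol plus 1.3 kcal/mol is 21.6 kcal/mol; in the conductor-like model of acetonitrile the calculation finds 20.5 kcal/mol, so that 1.1 kcal/mol lies between the two, outside the margin; the barrier in the gas phase, left as it is, lies 0.2 kcal/mol from the value computed in the conductor-like model of acetonitrile: nearer than the rule's estimate. This step's gas-phase barrier is better taken from ωB97M-V/def2-TZVP, which on the same geometries gives 30.7 kcal/mol.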